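Bonds to make and break, read off the labels of the drawn step: `C[S@@:4](=[O:8])[S:9][CH2:1]c1ccccc1F>>C[S:4][OH:8].Fc1ccccc1[CH:1]=[S:9]`. The step drawn here, read from left to right, is a syn elimination of a thiosulfinate over five centres, giving a thiocarbonyl compound and a sulfenic acid. New on the product side is H1-O8. Gone are H1-C1 and S9-S4. C1-S9 rises to a double bond, and S4-O8 drops to a single bond. H1 passes from C1 to O8, across a ring of five atoms at the transition state: C1, S9, S4, O8, H1. The left side is one molecule, `C[S@@:4](=[O:8])[S:9][CH2:1]c1ccccc1F`. Its S4 is a stereocentre as drawn and carries a methyl group, the double-bonded O8, and S9. Its S9 links S4 to C1. C1 is a methylene carbon bearing H1, a second hydrogen, S9 and a phenyl ring. That ring has fluorine on the carbon next to the ring carbon bearing C1. The right side is two molecules. The sulfenic acid `C[S:4][OH:8]` has the methyl group on S4, and S4 is joined to O8, which carries the former H1. The thiocarbonyl compound `Fc1ccccc1[CH:1]=[S:9]` has C1 double-bonded to S9, with the second hydrogen and the fluorinated phenyl ring on C1. Only the level of the energy changes: the geometries are those of B3LYP-D3(BJ)/def2-SVP; all energies are electronic energies in the gas phase; a reaction energy is the difference between the separate, relaxed molecules of the two sides. At M06-2X/def2-TZVP this step's reaction energy is 17.9 kcal/mol; at ωB97M-V/def2-TZVP it is 19.7 kcal/mol; the shift is +1.8 kcal/mol. Over 83 counted steps of this class, the shift has its median at +1.5 kcal/mol; +0.9 kcal/mol to +2.0 kcal/mol holds eight of ten; among those counted, this step lies inside that span. As to a further step of the class, add 1.5 kcal/mol to its reaction energy at M06-2X/def2-TZVP to estimate the one at ωB97M-V/def2-TZVP; the margin is 0.6 kcal/mol, that span's farthest reach from its median; what the margin covers is the shift's spread among the counted steps, not the error of either level. On this step: 17.9 kcal/mol plus 1.5 kcal/mol gives 19.4 kcal/mol; the calculation at ωB97M-V/def2-TZVP has 19.7 kcal/mol; the difference, 0.3 kcal/mol, is inside the margin.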